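The isopropoxy member: `CO[C:6]1=[C:8](OC(C)C)[CH2:7][S:1](=O)(=O)[CH2:5]1>>CO[C:6]([C:8](OC(C)C)=[CH2:7])=[CH2:5].O=[S:1]=O`. The oxazol-2-yl member: `CO[C:6]1=[C:8](c2ncco2)[CH2:7][S:1](=O)(=O)[CH2:5]1>>CO[C:6]([C:8](c1ncco1)=[CH2:7])=[CH2:5].O=[S:1]=O`. As drawn, from left to right, either reaction is a cheletropic loss of sulfur dioxide from a 3-sulfolene to a diene.

Both reactions share one core. Each reactant is a five-membered cyclic sulfone with one double bond in the ring. Sulfur S1 carries two oxo oxygens and is bonded to the methylene carbons C5 and C7; C5 is attached to C6, C7 to C8, and C6 and C8 are joined by the ring double bond. C6 bears a methoxy group in both members. Two bonds break, C7-S1 and C5-S1, and no new bond joins atoms that were apart. C7-C8 rises to a double bond, C6-C5 rises to a double bond, and C8-C6 drops to a single bond. The one group that is changed stands on C8: an isopropoxy group bound through its oxygen in the isopropoxy member, an oxazol-2-yl ring bound through the carbon between its oxygen and nitrogen in the oxazol-2-yl member. C8 holds no bond to sulfur and is next to C7, which loses its bond to S1. The products are sulfur dioxide, which takes S1 with both its oxygens, and an open-chain diene, C5, C6, C8, C7 in a row, with the methoxy group on C6 and the changed group on C8.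

All barriers here come from one level, B3LYP-D3(BJ)/def2-SVP, in the gas phase; the two barriers have the same kind of zero: the reactant at its lowest located minimum; gaps of 1.0 kcal/mol or less are left uncalled; one set of geometries, from B3LYP-D3(BJ)/def2-SVP, serves both kinds of energy, and the harmonic frequencies come from there too; 298.15 K and 1 atm, ideal gas, are the conditions of the free energies. In electronic energy, the isopropoxy member has a barrier of 18.1 kcal/mol and the oxazol-2-yl member one of 20.6 kcal/mol: the isopropoxy member has the lower barrier, by 2.5 kcal/mol. The isopropoxy member's barrier stands at 16.4 kcal/mol and the oxazol-2-yl member's at 17.6 kcal/mol in free energy: the two lie 1.2 kcal/mol apart, and the isopropoxy member has the lower barrier. With the change of the kind of energy the isopropoxy member's barrier moves by -1.7 kcal/mol and the oxazol-2-yl member's by -3.0 kcal/mol; taken as the oxazol-2-yl member's barrier less the isopropoxy member's, the gap is +2.5 kcal/mol in electronic energy and +1.2 kcal/mol in free energy, a move of 1.3 kcal/mol. For the 397 pairs counted in this class, which 293 reactions make up, a barrier's move has a median size of 2.5 kcal/mol, a gap's move one of 0.4 kcal/mol, and eight of ten gaps move by no more than 1.2 kcal/mol; of the 225 pairs whose gap is called in electronic energy, the order in free energy is the same in 179, the reverse in none and too close to call in 46; the count takes in this pair too. Should a further pair of this class come up, carry the gap over from electronic energy to free energy unchanged and allow 1.2 kcal/mol, which covers eight cases of ten; a barrier by itself moves by 2.5 kcal/mol in the median, at least twice as far as a gap (0.4 kcal/mol); the 1.2 kcal/mol comes from the spread of the gaps' moves and says nothing of the error of the harmonic treatment. With 1.3 kcal/mol, the move of this pair's gap lies beyond the allowance of 1.2 kcal/mol; the pair's order holds: the isopropoxy member has the lower barrier in electronic energy and in free energy.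

How often such an estimate holds was counted on some computed cases of the class; for further cases it may hold less often.

Outside that comparison, on the same geometries, the more reliable ωB97M-V/def2-TZVP gives electronic barriers of 32.4 kcal/mol for the isopropoxy member and 33.5 kcal/mol for the oxazol-2-yl member. In free energy, by the same corrections as above, they become 30.7 kcal/mol for the isopropoxy member and 30.5 kcal/mol for the oxazol-2-yl member, so there the two barriers are too close to rank.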